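`[H]/[O+:5]=[C-:4]/[C:7]1(C)C(=O)C[CH2:1]1`

I start with the ring in which everything happens: three atoms, C1, C4 and C7. I write the step out to keep the labels straight: `[H]/[O+:5]=[C-:4]/[C:7]1(C)C(=O)C[CH2:1]1>>C[C:7]1=[C:4]([OH:5])[CH2:1]CC1=O`.

What is bonded to what? C7 is a ring carbon of the four-membered ketone. It carries a methyl group, the ring carbonyl carbon, the methylene C1, and outside the ring the carbon C4. C4 bears only the protonated oxygen O5 and is drawn with a formal negative charge, O5 with a formal positive one. In the product C1 sits on C4. So C1 walks from C7 to its neighbour C4. C1-C4 forms. C1-C7 breaks. C4 enters the ring, so four ring atoms become five. I commit to that: a shift of one carbon, with ring enlargement.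

Now the open questions. How stretched is the old bond at the saddle point, and how close is the new contact? The reactant shows C1-C7 measuring 1.57 Å at the reactant end of the path. The calculation then finds that C1-C4 at the transition state, 1.99 Å, is longer than C1-C7, 1.90 Å. At the end of the path the calculation gives C1-C4 measuring 1.51 Å at the product end of the path.

How far has each bond come in terms of bond order? A definition is needed: by bond order is meant the Wiberg bond order in the IAO basis, by charge the IAO charge, at B3LYP-D3(BJ)/def2-SVP. The calculation gives a C1-C4 bond order of 0.39 at the transition state and a C1-C7 bond order of 0.54. As a mean over both, the two forming and breaking bonds have made 40% of their change in bond order on average. What of the two bonds beside the migrating carbon? There the calculation gives a C4-O5 bond order of 1.19 and a C4-C7 bond order of 1.28.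

Does the change come in separate phases? According to the calculation, along the path the bonds change in one stage. Where between the two ends does the saddle point lie? By the calculation, this is an early transition state.

Does C1 carry charge across as it moves? The calculation puts a charge of -0.23 e on C1 at the reactant end of the path and a charge of -0.20 e on C1 at the transition state.

Only now do I ask about energies. The convention: the level is ωB97M-V/def2-TZVP//B3LYP-D3(BJ)/def2-SVP in the gas phase and the energies are given in electronic energy, unless something else is named; a barrier is counted from the minimum at the reactant end of the path. How high is the climb? The calculation gives a barrier of 15.8 kcal/mol in electronic energy above the minimum at the reactant end of the path at ωB97M-V/def2-TZVP//B3LYP-D3(BJ)/def2-SVP in the gas phase. And where does the step end? The calculation gives a reaction energy of -71.6 kcal/mol in electronic energy between the minima at the two ends of the path at ωB97M-V/def2-TZVP//B3LYP-D3(BJ)/def2-SVP in the gas phase.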